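A: Start with `C=N[C:4](=O)[CH2:5][CH2:6]N`. C4 is a carbonyl carbon that also carries an imine nitrogen. C5 is a methylene group joined to C4 and to C6. C6 carries the amino group and H6.

B: And the products?

A: `N[CH:6]=[CH2:5]` and `C=N[CH:4]=O`. C4-H6 forms. C6-H6 breaks, and so does C5-C4. C5-C6 rises to a double bond. H6 goes from C6 to C4 with only C5 between them, so the reacting atoms close a ring of four atoms.

B: What would one expect from that alone?

A: The forecaster reasoned that a hydrogen transfer through four centres should be costly. It thought the amino group on C6 would make H6 hydridic, and it thought the carbonyl carbon with its imine nitrogen would accept a hydride readily. The forecaster judged the two products to be reasonably stable, which it thought would ease the cost somewhat.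

B: And the sequence?

A: The forecaster expected the hydride transfer to lead, with C4-H6 forming before C5-C4 gives way. The forecaster expected that the path would run in two stages. The forecaster expected a central transition state.

B: Then follow the path. Conventions before anything else.

A: For the energies, barriers are counted from the minimum at the reactant end of the path; unless something else is named they are given in electronic energy, in the gas phase, at B3LYP-D3(BJ)/def2-SVP. For the bonds, bond orders are Wiberg bond orders in the IAO basis.

B: Where do H6 and the two carbons it travels between stand at the start of the stretch?

A: 2% into the stretch of the path in which the bonds change, the electronic energy at B3LYP-D3(BJ)/def2-SVP in the gas phase stands at 26.1 kcal/mol above the minimum at the reactant end of the path; C4-H6 is 1.85 Å long (bond order 0.06), C6-H6 is 1.15 Å long (0.85), C5-C4 is 1.53 Å long (0.96).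

B: Where does the top come?

A: In the calculation the transition state comes at 29% of the stretch of the path in which the bonds change. The climb comes out as a 60.6 kcal/mol barrier in electronic energy above the minimum at the reactant end of the path at B3LYP-D3(BJ)/def2-SVP in the gas phase. On the same geometry the second method yields a 64.5 kcal/mol barrier in electronic energy above the minimum at the reactant end of the path at ωB97M-V/def2-TZVP//B3LYP-D3(BJ)/def2-SVP in the gas phase.

B: How does that sit with the blind estimate?

A: The blind forecast of 58.0 kcal/mol for the barrier in electronic energy above the minimum at the reactant end of the path at B3LYP-D3(BJ)/def2-SVP in the gas phase lies 2.6 kcal/mol under the calculated value.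

B: Now past the top. I want to see H6 again, and the carbon-carbon bond next to it.

A: 52% into the stretch of the path in which the bonds change, the electronic energy at B3LYP-D3(BJ)/def2-SVP in the gas phase stands at 50.6 kcal/mol above the minimum at the reactant end of the path; C4-H6 is 1.13 Å long (bond order 0.86), C6-H6 is 2.17 Å long (0.00), C5-C4 is 1.74 Å long (0.60).

B: Do the two bonds to H6 go as a pair?

A: Yes, along the path C6-H6 and C4-H6 change together.

B: And the carbon-carbon bond against the one H6 leaves?

A: Along the path C5-C4 lags behind C6-H6.

B: Turning to the sequence that was called?

A: The blind forecast that C4-H6 would change before C5-C4 along the path holds: along the path C4-H6 changes before C5-C4.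

B: As to the position of the saddle point?

A: By the bonds themselves, the forecast that the transition state would be central holds: judged by how far the bond changes have come, the transition state is central.

B: That leaves the number of stages.

A: The forecast that the path would run in two stages does not hold: along the path the bonds change in one stage.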